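Start with the groups on the reacting atoms in the reaction as drawn: `C[Se@:6]([C@@H:7](C#N)[CH3:5])=[O:9]>>N#C[CH:7]=[CH2:5].C[Se:6][OH:9]`. As drawn, from left to right, this step is a selenoxide syn elimination. What sits on selenium? Se6 bears a methyl group, the oxygen O9 through a double bond, and the carbon C7. And on C7? Besides Se6 it carries a cyano group, one hydrogen and C5. C5 is a methyl carbon, and one of its three hydrogens will be called H5. The drawing gives the reactant no formal charges, and it marks both Se6 and C7 as stereocentres. Now read the chain of reacting atoms: O9 is bonded to Se6, Se6 to C7, C7 to C5, and C5 to H5.

Which bonds have to change? Compare the two sides and you find five. H5-C5 breaks and H5-O9 forms, which hands H5 from carbon to oxygen. C7-Se6 breaks too, and that is the bond joining the selenium part to the carbon part. Se6-O9 drops to a single bond, and C5-C7 rises to a double bond. How many is that of each kind? One bond forms, two break, and two change their order. At the saddle point of this step, the reacting atoms form a ring of five atoms: Se6, O9, H5, C5 and C7.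

What do you have at the end? Two molecules in place of one. In `[CH2:5]=[CH:7]C#N`, C7 carries the cyano group and one hydrogen, and C5 is a methylene end with two hydrogens. In `C[Se:6][OH:9]`, Se6 bears its methyl group and O9, and O9 now carries the former H5.

In this class one molecule passes through the saddle point; level, geometries and harmonic frequencies: B3LYP-D3(BJ)/def2-SVP, gas phase; both barriers count from the reactant at its lowest located minimum. The energy that vibrations keep at absolute zero, the zero-point energy, differs between starting point and saddle point: that difference is added. In electronic energy 16.1 kcal/mol, with zero-point energy 12.7 kcal/mol: this reaction's correction comes to -3.4 kcal/mol. 69 reactions counted for the class: a median correction of -3.6 kcal/mol, four in five between -3.9 kcal/mol and -3.3 kcal/mol. What to try on a further reaction of the class: take off 3.6 kcal/mol, allow a margin of 0.3 kcal/mol; at least four cases in five stayed inside that. 16.1 kcal/mol less 3.6 kcal/mol leaves 12.5 kcal/mol; computed: 12.7 kcal/mol; the gap, 0.2 kcal/mol, lies inside the margin.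

How often such an estimate holds was counted on some computed cases of the class; for further cases it may hold less often.

With the geometries unchanged, a better level, ωB97M-V/def2-TZVP, gives this step an electronic barrier of 25.6 kcal/mol.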